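`[Pd+:5](<-[P:1](C(C)C)(C(C)C)C(C)C)(<-[OH:3][B-:4](O)(O)[c:2]1cccs1)[c:6]1nc2ccc(C)cc2cc1[C@H]1CC(c2ccc(F)cc2)=NN1C1=NC(CS1)=O`

A: Two aryl groups meet here: a thiophene ring bonded through C2 to boron, and a methylquinoline ring bonded through C6 to palladium. Here is the step: `[Pd+:5](<-[P:1](C(C)C)(C(C)C)C(C)C)(<-[OH:3][B-:4](O)(O)[c:2]1cccs1)[c:6]1nc2ccc(C)cc2cc1[C@H]1CC(c2ccc(F)cc2)=NN1C1=NC(CS1)=O>>[Pd:5](<-[OH:3][B:4](O)O)([c:6]1c(cc2c(n1)ccc(C)c2)[C@@H]1N(N=C(C1)c1ccc(cc1)F)C1=NC(CS1)=O)([c:2]1cccs1)<-[P:1](C(C)C)(C(C)C)C(C)C`

B: The step is a transmetalation from boron to palladium.

A: Whose numbers are we reading?

B: OrbMol v2 (a neural network potential) yielded coordinates and energies.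

A: What else sits on the metal?

B: Pd5 carries triisopropylphosphine through P1. O3 is a hydroxyl oxygen of the borate, and it gives both electrons to Pd5, tying boron to the metal. Boron carries hydroxyl groups and the thiophene ring, and the drawing puts the negative charge on it and the positive charge on palladium.

A: And the quinoline?

B: Next to C6 it bears a stereocentre in a dihydropyrazole ring. That ring holds a fluorophenyl group on one side and a thiazolone ring on a nitrogen.

A: Which group moves?

B: C2 leaves B4 for Pd5. The end drawing has both aryl groups and the phosphine on palladium, with neutral boric acid attached through O3.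

A: The drawing leaves the contacts open. Does C2 touch the metal before it moves?

B: At the start C2 is bound to B4 and already reaches the fourth site on Pd5.

A: How far along is the transfer at the saddle point?

B: Pd5-C2 stands at 2.21 Å at the transition state, against 2.40 Å before the step and 2.06 Å after the step. C2-B4 is 1.65 Å before the step and 1.85 Å at the transition state.

A: Does the metal keep its hold on O3 during the transfer?

B: Pd5-O3 runs from 2.14 Å before the step to 2.17 Å at the saddle.

A: How are the groups arranged around palladium?

B: At the transition state C2 stands opposite P1, and O3 opposite C6. At the transition state the angle C6-Pd5-O3 comes to 156°; it is 171° before the step and 171° after the step. Before the step the angle C2-Pd5-O3 is 67°, at the saddle point 73°, after the step 89°.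

A: What happens to the phosphine?

B: Pd5-P1 goes from 2.28 Å before the step to 2.29 Å at the saddle point and to 2.37 Å after the step.

A: Now the energies. On what scale do we read them?

B: Gas-phase electronic energy is meant, measured from the first minimum, except where stated. The path crosses a saddle point 6.5 kcal/mol above the start in electronic energy and carries a free energy barrier of 6.2 kcal/mol at 298 K (low modes after Grimme). A single initial conformer stands behind the barrier. The second minimum sits 12.0 kcal/mol below the first in electronic energy, and in free energy at 298 K the end lies at -12.3 kcal/mol against the start. The reverse path faces a return barrier of 18.5 kcal/mol in electronic energy.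

A: What reference stands behind these energies?

B: The potential imitates ωB97M-V with def2-TZVPD.

A: And where does this step stand in the cycle?

B: This is one step of the cycle, from a complex treated as already formed.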